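The bonds that have to be made and broken are read from the reaction as drawn: `C[c:3]1[n:6][cH:7][cH:9][n:4][n:8]1.C1CC([CH:10]=[CH2:2])C1>>C[C@:3]12[N:6]=[CH:7][C@H:9]([N:4]=[N:8]1)[C@@H:10](C1CCC1)[CH2:2]2`. The step drawn here, read from left to right, is a Diels-Alder reaction of an azine with an alkene. The azine `C[c:3]1[n:6][cH:7][cH:9][n:4][n:8]1` is a six-membered ring of three nitrogen atoms and three carbon atoms, which run around the ring in the order C3, N6, C7, C9, N4, N8. C3 stands between N6 and N8 and bears a methyl group, C7 and C9 bear one hydrogen each, and N4 and N8 are the two neighbouring ring nitrogens. The alkene `[CH2:2]=[CH:10]C1CCC1` is a cyclobutane with a vinyl group on one ring carbon: C10 is the inner alkene carbon, bonded to that ring carbon and bearing one hydrogen, and C2 is the methylene end. In the azine, C3 and C9 are separated by two ring atoms along either path, N6 and C7 on one side, N8 and N4 on the other. C3-C2 forms between the methyl-bearing carbon and the methylene end of the alkene. C9-C10 forms between the ring carbon beside N4 and the substituted alkene carbon. These are the two new bonds, and every other change is a change of bond order. C2-C10 drops to a single bond. In the azine ring, C3-N8 drops to a single bond, C3-N6 drops to a single bond, N4-C9 drops to a single bond and C7-C9 drops to a single bond, while N8-N4 rises to a double bond and N6-C7 rises to a double bond. What is new in the product `C[C@:3]12[CH2:2][C@H:10](C3CCC3)[C@H:9]([CH:7]=[N:6]1)[N:4]=[N:8]2` is a two-carbon bridge of C2 and C10 spanning C3 and C9, which are now bridgeheads: C3 bears the methyl group, C9 a hydrogen, C10 the cyclobutyl group and a hydrogen, and C2 two hydrogens. Both barriers count from the separated molecules, at B3LYP-D3(BJ)/def2-SVP in the gas phase, with geometries and harmonic frequencies of that level; in this class two molecules meet at the saddle point. Zero-point energy is what a molecule's vibrations keep at absolute zero; a barrier takes in its change from starting point to saddle point. 15.1 kcal/mol in electronic energy, 17.0 kcal/mol with zero-point energy: a correction of +1.9 kcal/mol. 223 reactions counted for the class: a median correction of +1.8 kcal/mol, four in five between +1.5 kcal/mol and +2.1 kcal/mol. Adding 1.8 kcal/mol to the electronic barrier of each of these reactions gave the one with zero-point energy to within 0.3 kcal/mol in at least four cases in five: the margin to keep. For this reaction the sum is 16.9 kcal/mol, the computed barrier 17.0 kcal/mol: a gap of 0.1 kcal/mol, inside the margin.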